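`[H]/N=[CH:8]/[C:4](O)=[C:6](\C)N`

Take the ring of four atoms at the saddle point of this step, C4, C6, C8 and H8, the ring in which the bonds change: `[H]/N=[CH:8]/[C:4](O)=[C:6](\C)N>>C[CH:6](N)[C:4](O)=[C:8]=N`. A carbon-hydrogen bond forms, a carbon-hydrogen bond breaks, a carbon-carbon single bond becomes a double bond and a carbon-carbon double bond becomes a single bond: this pattern the step shares with the other members of its class, steps that start from one molecule, all from a public data set, all recomputed at one level. In the steps of one class the same bonds change and the same ones share an atom; the members have at most 8 non-hydrogen atoms.

What do you have on the left? One open-chain molecule with four carbons in its backbone: the methyl carbon, C6, C4 and C8. Start at C8: it bears H8 and a double bond to a nitrogen, and that nitrogen carries a hydrogen of its own. C8 is joined by a single bond to C4, which bears a hydroxyl group and a double bond to C6. C6 carries a methyl group and an amino group, and no hydrogen at all. Which hydrogen is the one to watch? H8, the only hydrogen on the three reacting carbons. The C8-H8 bond breaks and the C6-H8 bond forms. C4-C8 rises to a double bond, and C4-C6 drops to a single bond. What is new on the right? C6 now bears the former H8 beside its methyl and amino groups, and C8 bears no hydrogen: it stands between two double bonds, one to C4 and one to the nitrogen, a ketenimine unit.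

Measured from the minimum at the reactant end of the path, the two barriers share one level, B3LYP-D3(BJ)/def2-SVP in the gas phase, which also gave geometries and harmonic frequencies; in this class one molecule passes through the saddle point. No vibration is ever at rest; what all of them keep at absolute zero is the zero-point energy, and its change enters the barrier. This step's barrier: 77.9 kcal/mol in electronic energy, 73.4 kcal/mol with zero-point energy; the correction is -4.5 kcal/mol. Four in five of 194 counted steps of the class show a correction from -4.6 kcal/mol to -3.4 kcal/mol, median -4.1 kcal/mol; this step's correction lies inside that range. On a further step of the class take 4.1 kcal/mol off the electronic barrier and keep a margin of 0.7 kcal/mol: that held in at least four of five counted steps. On this step the rule predicts 73.8 kcal/mol, the calculation finds 73.4 kcal/mol, 0.4 kcal/mol away, inside the margin.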